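`C[C@H:1]([CH:4]=[CH2:3])[O:2][C:5]#[N:8]>>C/[CH:1]=[CH:4]/[CH2:3][N:8]=[C:5]=[O:2]`

`COC[C@H:1]([CH:4]=[CH2:3])[O:2][C:5]#[N:8]>>COC/[CH:1]=[CH:4]/[CH2:3][N:8]=[C:5]=[O:2]`

The pair shown is made of two reactions of a single class: each time, from left to right as drawn, a [3,3]-sigmatropic rearrangement of an allylic cyanate or thiocyanate to an isocyanate or isothiocyanate.

Both reactions share one core. On the left-hand side of each stands an allylic cyanate: C1 carries the oxygen O2, which holds the cyano carbon C5 with its nitrogen N8, and C1 also carries the vinyl unit of C4 and C3. On the right-hand side of each stands an isocyanate, with C5 between N8 and O2. The new bond is N8-C3, and O2-C1 is gone. C1-C4 rises to a double bond, and C4-C3 drops to a single bond. C5-O2 rises to a double bond, and N8-C5 goes from triple to double. The one changed group is a methyl group in the methyl member and a methoxymethyl group in the methoxymethyl member. On both sides it stands directly on C1, an atom whose bonds change: on the left C1 holds O2, and on the right C1 is one end of the C1-C4 double bond, two bonds away from C3.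

Lower means further towards the negative; at 1.0 kcal/mol or less apart, two reaction energies are too close to call; for both members the reaction energy is taken between the reactant and the product, each at its lowest located minimum, right-hand side less left-hand side; structures are not part of the comparison: reactants and products are those optimised at B3LYP-D3(BJ)/def2-SVP for both levels; gas phase and electronic energy are common to the four reaction energies.

For the reaction energy at M06-2X/def2-TZVP the calculation returns -24.1 kcal/mol for the methyl member and -25.6 kcal/mol for the methoxymethyl member; the difference comes to 1.5 kcal/mol, and the lower value belongs to the methoxymethyl member.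

The methyl member has a reaction energy of -24.8 kcal/mol at ωB97M-V/def2-TZVP, the methoxymethyl member one of -25.9 kcal/mol: the methoxymethyl member is lower in reaction energy by 1.1 kcal/mol.

Subtracting the methyl member's reaction energy from the methoxymethyl member's gives the energy of a formal exchange: the methoxymethyl member's reaction forwards, the methyl member's backwards.

Putting ωB97M-V/def2-TZVP in place of M06-2X/def2-TZVP shifts the methyl member's reaction energy by -0.7 kcal/mol and the methoxymethyl member's by -0.3 kcal/mol; that takes the difference from -1.5 kcal/mol to -1.1 kcal/mol: a change of 0.4 kcal/mol.

Within the class (212 counted pairs from 155 reactions), the median sizes are 1.6 kcal/mol for the shift of a reaction energy and 0.4 kcal/mol for the change of a difference; in eight pairs out of ten the change stays at 0.7 kcal/mol or less; a lower member can be named at M06-2X/def2-TZVP in 150 pairs: at ωB97M-V/def2-TZVP the same member is lower in 143, the other in none, and the call is too close in 7; the pairs counted for the class include this pair.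

Given a further pair from this class, carry the difference at M06-2X/def2-TZVP over unchanged; eight times out of ten the difference at ωB97M-V/def2-TZVP lies within 0.7 kcal/mol of that; of the 150 ranked pairs the ranking survives in 143; for a single reaction energy the median shift is 1.6 kcal/mol: at least twice a difference's 0.4 kcal/mol; the 0.7 kcal/mol reflects how the differences scatter, not how accurate either level is.

Carried over unchanged, this pair's difference would be off by 0.4 kcal/mol, within the 0.7 kcal/mol allowed; the methoxymethyl member stays the lower member, at M06-2X/def2-TZVP and at ωB97M-V/def2-TZVP.

How often such an estimate holds was counted on some computed cases of the class; for further cases it may hold less often.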